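The structures as drawn are `Cc1ccc[n:6]c1.C[C:3](=[O:4])[O:8][OH:7]>>Cc1ccc[n+:6]([O-:7])c1.C[C:3]([OH:4])=[O:8]`. As drawn, from left to right, this step is an oxidation of a pyridine at nitrogen to its N-oxide by a peracid. The ring of the first molecule has six members, with a methyl group on one carbon. N6 is the ring nitrogen: it bears no substituent and no hydrogen, its two neighbours are ring carbons that each carry a hydrogen, and the methyl-bearing carbon stands next to one of those neighbours. In the second molecule, a methyl group sits on C3, which is double-bonded to O4 and single-bonded to O8. O8 is joined to O7, and O7 ends the chain with H7. On the product side, N6-O7 is a new bond, with a formal positive charge on N6 and a formal negative charge on O7. O7-O8 breaks, and O7 passes from O8 to N6. O7-H7 breaks too, and H7 passes from O7 to O4, where H7-O4 forms. C3-O4 drops to a single bond, and O8-C3 rises to a double bond. All barriers rest on electronic energies from B3LYP-D3(BJ)/def2-SVP; each barrier stands above the separated molecules; every structure stays as optimised in the gas phase; a solvent model changes the energy alone. For this step the calculation gives a barrier of 11.7 kcal/mol in the gas phase and of 9.1 kcal/mol in a conductor-like polarizable continuum model of toluene; the shift with the change of medium is -2.6 kcal/mol. In the class as counted, 57 steps, the median of the shifts is -2.4 kcal/mol, and -2.8 kcal/mol to -1.7 kcal/mol is the span of eight in ten; this step is one of the counted; it lies within that span. As for a further step of this class, its barrier in the gas phase less 2.4 kcal/mol stands for the one in the conductor-like model of toluene, plus or minus 0.7 kcal/mol, the span's greatest distance from the median; no error of a continuum model is in that margin, only the spread of the shift. For the step at hand, 11.7 kcal/mol less 2.4 kcal/mol gives 9.3 kcal/mol; the barrier computed in the conductor-like model of toluene is 9.1 kcal/mol; the gap, 0.2 kcal/mol, lies inside the margin; the barrier in the gas phase, left as it is, lies 2.6 kcal/mol from the value computed in the conductor-like model of toluene.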